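What do the two molecules of this step bring to their reacting atoms, and what do they become?

Start with the groups at those atoms, as the drawing has them: `[CH:4]#[N+:8][NH-:5].C1COC([C:3]#[N:2])O1>>C1COC([c:3]2[nH:5][n:8][cH:4][n:2]2)O1`. The step drawn here, read from left to right, is a 1,3-dipolar cycloaddition of a nitrile imine to a nitrile.

The nitrile imine `[CH:4]#[N+:8][NH-:5]` is a chain of C4, N8 and N5. C4 at one end carries a hydrogen, N8 in the middle carries a formal positive charge, and N5 at the other end carries a hydrogen and a formal negative charge. The nitrile `[N:2]#[C:3]C1OCCO1` has its cyano group, made of C3 and N2, on a ring of five atoms, three carbons and two oxygens. C3 is bonded to the ring carbon that stands between the two oxygens, and N2 is the open end of the cyano group. The product `[cH:4]1[n:8][nH:5][c:3](C2OCCO2)[n:2]1` is a triazole, a ring of C3, N5, N8, C4 and N2 with no formal charge. It has the oxygen-bearing ring on C3, a hydrogen on N5 and a hydrogen on C4. Two bonds are new on the product side: C4-N2 forms and N5-C3 forms. No link between two atoms is gone: C4-N8 and N2-C3, drawn as triple bonds in the reactants, are ring bonds in the product.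

A reaction energy is the difference between the separate, relaxed molecules of the two sides; all energies are electronic energies in the gas phase; only the level of the energy changes: the geometries are those of B3LYP-D3(BJ)/def2-SVP. From M06-2X/def2-TZVP to ωB97M-V/def2-TZVP this step's reaction energy goes from -85.2 kcal/mol to -87.4 kcal/mol; that is a shift of -2.2 kcal/mol. In this class, with 63 steps counted, the median shift is -2.6 kcal/mol and eight of ten fall between -3.4 kcal/mol and -1.9 kcal/mol; among those counted, this step lies inside that span. Given a further step of the class, the estimate of the reaction energy at ωB97M-V/def2-TZVP is the value at M06-2X/def2-TZVP less 2.6 kcal/mol; the margin is 0.8 kcal/mol, that span's farthest reach from its median; the margin is on the shift between the two levels alone, not on how accurate either level is. Worked on this step, -85.2 kcal/mol less 2.6 kcal/mol makes -87.8 kcal/mol, against -87.4 kcal/mol at ωB97M-V/def2-TZVP; the difference, 0.4 kcal/mol, is inside the margin.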